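`C[C:3](C)([O:4]N)[C:7](=O)[OH:2]`

C3-O2 and C7-O4 are the bonds that form, C3-O4 and C7-O2 the bonds that break, in this step: `C[C:3](C)([O:4]N)[C:7](=O)[OH:2]>>C[C:3](C)([OH:2])[C:7](=O)[O:4]N`. A class here gathers steps in which the same bonds change; in this step two carbon-oxygen bonds form and two carbon-oxygen bonds break; its fellow members are steps that start from one molecule, from two public data sets, recomputed here. Membership goes by the changing bonds and by which of them share an atom, not by what else the molecule bears; the largest member has 9 non-hydrogen atoms.

What are you looking at in the reactant? It is a small carboxylic acid. C7 is the acid carbon: it carries a carbonyl oxygen and the hydroxyl oxygen O2, and it is bonded directly to C3. What sits on C3? You find two methyl groups and O4, which makes four non-hydrogen neighbours once you count C7, and C3 bears no hydrogen. And what lies beyond O4? An amino group, attached to O4 through its nitrogen. Where is the acid hydrogen? It sits on O2, and O4 carries none.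

Now look at the two oxygens. In the reactant, each of them is attached to one of the two carbons, and in the product, each is attached to the other carbon. The product therefore has a tertiary alcohol at C3, where the hydroxyl oxygen O2 is now bonded. At C7 it has O4 with its amino group, next to the carbonyl oxygen. What do the reacting atoms look like on the way? At the saddle point, C3, O2, C7 and O4 form a ring of four atoms.

Gas phase, electronic energies, barriers from the minimum at the reactant end of the path; the geometries come from B3LYP-D3(BJ)/def2-SVP. This step's barrier reads 68.6 kcal/mol at B3LYP/def2-SVP and 69.6 kcal/mol at B3LYP-D3(BJ)/def2-SVP, a move by +1.0 kcal/mol. The 127 steps of its class computed alike show -0.3 kcal/mol in the median for that change, eight of ten between -0.6 kcal/mol and 0.0 kcal/mol: this step lies over the upper end of that span. In the median the class hardly moves, by -0.3 kcal/mol: what matters is the allowance; for a next step of this class computed alike, add the class's median to its barrier at B3LYP/def2-SVP and allow 0.3 kcal/mol either way for the barrier at B3LYP-D3(BJ)/def2-SVP: the sum lay that near in eight of ten or more of the steps counted. If nothing is added, this step's barrier at B3LYP/def2-SVP is 1.0 kcal/mol off the one at B3LYP-D3(BJ)/def2-SVP; once the median is added the distance is 1.3 kcal/mol (the sum: 68.3 kcal/mol): outside the allowance; for this one step adding the median widens the miss. This step is one of the 127 steps counted.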